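`C[C:4]#[N+:1][O-:7].C/[CH:6]=[CH:3]\Cl`

Five atoms make up the ring in which the bonds change at the transition state: C4, N1 and O7 from one reactant, C3 and C6 from the other. The three-atom unit comes from `C[C:4]#[N+:1][O-:7]`, an unbranched chain in which a methyl group sits on C4, a triple bond joins C4 to N1, and a single bond joins N1 to O7. N1 carries a formal positive charge and O7 a formal negative charge, and the molecule as a whole is neutral. The two-atom unit comes from `C/[CH:6]=[CH:3]\Cl`, whose double bond joins C3 and C6. Each of these two carbons bears one hydrogen. C3 also holds a chlorine atom and C6 a methyl group, and the drawn geometry of the double bond places the chlorine and the methyl group on the same side. In the reaction, a new bond C4-C3 forms between the methyl-bearing carbon of the chain and the chlorine-bearing carbon. In the same step, a new bond O7-C6 forms between the oxygen and the methyl-bearing carbon of the other reactant. C4-N1 drops to a double bond, and C3-C6 drops to a single bond. The product is `C[C:4]1=[N:1][O:7][C@@H:6](C)[C@H:3]1Cl`, a neutral five-membered ring with no formal charges. Going round it, the atoms run C4, N1, O7, C6, C3 and back to C4. The methyl group of the chain stays on C4, which is double-bonded to N1. The chlorine atom stands on C3, next to C4. The other methyl group stands on C6, next to the ring oxygen O7. C3 and C6 each keep one hydrogen, and both are drawn as stereocentres.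

A card of this reaction's class is counted over 43 reactions that we have computed ourselves, each with a path that joins its two ends; each is, as drawn, a 1,3-dipolar cycloaddition of a nitrile oxide to an alkene; all of them pair a nitrile oxide with a (Z)-1,2-disubstituted alkene, and vary in the group on the nitrile oxide's carbon and in the (Z) group across the double bond from the methyl group. Energies are electronic energies at ωB97M-V/def2-TZVP//B3LYP-D3(BJ)/def2-SVP in the gas phase; a barrier counts from the separated molecules. From 7.0 kcal/mol to 14.9 kcal/mol run the middle eight tenths of the card's barriers; the median of all is 10.3 kcal/mol. Tried on its own members, each left out in turn, the median of the others misses the calculated barrier by 2.7 kcal/mol on the mean; 37% of these estimates lie within two kcal/mol. For this reaction the estimate, the median of the other members, is 10.2 kcal/mol. The calculation gives a barrier of 15.1 kcal/mol. This barrier lies over the upper end of the span in which eight of ten of the card's barriers lie. At 4.9 kcal/mol too low, the estimate's miss is larger than the card's mean error of 2.7 kcal/mol. At the saddle point, C4-C3 measures 2.18 Å to 2.34 Å in eight of ten of the card's reactions, 2.25 Å by the card's estimate and 2.19 Å in the calculation; O7-C6 measures 2.32 Å to 2.65 Å in eight of ten of the card's reactions, 2.48 Å by the card's estimate and 2.29 Å in the calculation. By how far its bonds have changed, this is an early transition state.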